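`C/[CH:7]=[N+:5](/C)[O-:3].O=C1OC[CH:4]=[CH:6]1>>C[C@H:7]1[N:5](C)[O:3][C@H:4]2COC(=O)[C@@H:6]12`

`C=C/[CH:7]=[N+:5](/C)[O-:3].O=C1OC[CH:4]=[CH:6]1>>C=C[C@H:7]1[N:5](C)[O:3][C@H:4]2COC(=O)[C@@H:6]12`

Taken from left to right as drawn, each of the two reactions is a 1,3-dipolar cycloaddition of a nitrone to an alkene.

The methyl member and the vinyl member share the alkene partner on the left-hand side: a five-membered ring made of the ester group, a methylene carbon and the double-bonded pair C4 and C6, with C6 joined to the carbonyl carbon and C4 to the methylene carbon. The second molecule on the left-hand side is, in each case, a nitrone: C7 is double-bonded to N5, and N5 carries a methyl group and O3, with a formal positive charge on N5 and a formal negative charge on O3. On the right-hand side of each reaction stands one neutral molecule with two five-membered rings that share C4 and C6: the ring of the alkene partner and a new ring of C7, N5, O3, C4 and C6. The right-hand side has two bonds that the left-hand side has not: C7-C6 forms, and O3-C4 forms. C7-N5 drops to a single bond, C6-C4 drops to a single bond, and the formal charges on N5 and O3 are gone. The one group that is changed sits on C7: in the methyl member C7 bears a methyl group, in the vinyl member a vinyl group. On each side that group is attached directly to C7, an atom whose bonds change.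

A reaction energy is, for both members, the difference between the separate, relaxed molecules of the two sides, left-hand side subtracted from right-hand side; lower means more negative or less positive, and a lower member is named only where the two differ by more than 1.0 kcal/mol; the four reaction energies are electronic energies, computed for the gas phase; reactants and products keep the structures optimised at B3LYP-D3(BJ)/def2-SVP, at whichever level their energy is computed. For the reaction energy at M06-2X/def2-TZVP the calculation returns -30.2 kcal/mol for the methyl member and -26.4 kcal/mol for the vinyl member; the two differ by 3.8 kcal/mol, with the methyl member the lower. The methyl member's reaction energy at ωB97M-V/def2-TZVP amounts to -32.1 kcal/mol, the vinyl member's to -29.1 kcal/mol: the methyl member is lower in reaction energy by 3.0 kcal/mol. On paper, the vinyl member's reaction forwards and the methyl member's backwards add up to an exchange, whose energy is the vinyl member's reaction energy less the methyl member's. From M06-2X/def2-TZVP to ωB97M-V/def2-TZVP, -1.9 kcal/mol is the shift of the methyl member's reaction energy and -2.7 kcal/mol that of the vinyl member's; that takes the difference from +3.8 kcal/mol to +3.0 kcal/mol: a change of 0.8 kcal/mol. For 534 counted pairs from 643 reactions of the class, one reaction energy shifts by 1.7 kcal/mol and a pair's difference by 0.3 kcal/mol (median sizes); in eight pairs out of ten the difference changes by 0.6 kcal/mol at most; 381 pairs can be ranked at M06-2X/def2-TZVP, and at ωB97M-V/def2-TZVP the ranking is unchanged in 357, reversed in none and lost, as too close, in 24; this pair is one of the pairs counted for the class. If a further pair from the class is to be judged, no correction is applied: the difference at M06-2X/def2-TZVP is taken over at ωB97M-V/def2-TZVP, and eight times out of ten that misses by 0.6 kcal/mol or less; the lower member stays the lower in 357 of 381 pairs that can be ranked; one reaction energy alone shifts by 1.7 kcal/mol in the median, at least double the 0.3 kcal/mol of a difference; the counts compare one setting with the other and give no verdict on either level. For this pair the rule is off by 0.8 kcal/mol, a miss outside the 0.6 kcal/mol that covers eight pairs in ten; and the methyl member keeps the lower reaction energy from M06-2X/def2-TZVP to ωB97M-V/def2-TZVP.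

How often such an estimate holds was counted on some computed cases of the class; for further cases it may hold less often.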